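`C[Se@@:3]([CH2:2][C:5](c1ccccc1F)=[CH2:4])=[O:8]`

What stands on the reacting atoms as drawn? Selenium, labelled Se3, carries a methyl group, the oxygen O8 through a double bond, and the methylene carbon C2. C2 is joined to C5, and C5 bears an ortho-fluorophenyl group and a double bond to the terminal methylene carbon C4. Selenium is drawn with a defined configuration. The reaction as drawn is `C[Se@@:3]([CH2:2][C:5](c1ccccc1F)=[CH2:4])=[O:8]>>C[Se:3][O:8][CH2:4][C:5](c1ccccc1F)=[CH2:2]`. As drawn, from left to right, this step is a [2,3]-sigmatropic rearrangement of an allylic sulfoxide or selenoxide (the Mislow-Evans type).

Which bond is lost and which is made? C2-Se3 breaks, and the carbon chain leaves selenium at C2. C4-O8 forms in the same step, and the chain is now held at its other end, through oxygen.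

What becomes of the bonds that remain in place? C5-C2 rises to a double bond and C4-C5 drops to a single bond, so the carbon-carbon double bond has shifted along the three-carbon chain. Se3-O8 drops to a single bond as well.

Which atoms take part in the ring? At the saddle point Se3, C2, C5, C4 and O8 form a ring of five atoms. The methyl group on selenium and the ortho-fluorophenyl group on C5 stand outside that ring.

What is new in the product? Oxygen now links selenium to C4, which has become a methylene carbon with single bonds only. Selenium bears the methyl group and O8 alone and is drawn with no defined configuration, and C2 is the new terminal methylene carbon.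

Electronic energies in the gas phase, barriers from the reactant at its lowest located minimum; both levels on geometries from B3LYP-D3(BJ)/def2-SVP. Between B3LYP-D3(BJ)/def2-SVP and ωB97M-V/def2-TZVP this step's barrier moves by +7.1 kcal/mol: from 11.2 kcal/mol to 18.3 kcal/mol. Among the 99 steps of its class computed alike the median move is +12.1 kcal/mol; between +7.3 kcal/mol and +13.6 kcal/mol lie eight of ten: this step lies under the lower end of that span. A next step of this class computed alike: its barrier at B3LYP-D3(BJ)/def2-SVP plus the class's median, give or take 4.8 kcal/mol, is what to expect at ωB97M-V/def2-TZVP: it held in eight of ten or more of these steps. On this step itself 11.2 kcal/mol with the median added gives 23.3 kcal/mol, 5.0 kcal/mol from the 18.3 kcal/mol at ωB97M-V/def2-TZVP: outside that allowance; with nothing added the two barriers lie 7.1 kcal/mol apart; this step is itself among the 99 steps counted.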